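How high is the barrier for this ring closure? We put the step on the board and start from the drawing. `[Au+:3]<-1(<-[C:4]2N(C)C(=C(N2C)C)C)<-[C:2](C)#[C:5]1c1c(cc(Cc2ccccc2)cc1O)[NH:1]C(=O)C1CC1>>[Au:3](<-[C:4]1N(C)C(=C(C)N1C)C)[C:5]1=[C:2](C)[N@H+:1](c2cc(Cc3ccccc3)cc(O)c12)C(C1CC1)=O`. Both energies and geometries rest on a neural network potential named OrbMol v2. We read the metal first. An arrow in the drawing shows a ligand atom that lends electrons to the metal, and neighbouring carbons with arrows are held side-on as one unit. At the start Au3 carries a tetramethyl imidazolylidene carbene, and the alkyne C2-C5 is the other ligand, with a methyl group on C2. The aryl ring on C5 carries N1, an amide nitrogen with a cyclopropanecarbonyl group, on one neighbouring ring carbon, and a hydroxyl group on the other; a benzyl group sits across the ring from C5. The step is the attack of an ortho heteroatom on an aryl alkyne bound to gold. By the drawing, C2-N1 forms, and Au3-C2 breaks. This is a single step of the cycle, from a complex treated as formed. The new ring holds N1, C2, C5 and the aryl carbons between them, and Au3 ends on C5 with the carbene still attached. The complex is a singly charged cation, taken without a counterion.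

How far has N1 come towards C2 at the saddle, and how much of the contact between Au3 and C2 is left? At the transition state C2-N1 is 2.10 Å, in the second minimum 1.53 Å. Au3-C2 is 2.24 Å in the first minimum, 2.84 Å in the transition state and 3.03 Å in the second minimum. Does Au3 settle onto C5 early? At the transition state Au3-C5 comes to 2.08 Å; it is 2.26 Å in the first minimum and 2.05 Å in the second minimum. In the first minimum the angle Au3-C5-C2 is 73°, at the saddle point 113°, in the second minimum 126°. Does the alkyne stretch on the way? C5-C2 is 1.27 Å at the saddle, against 1.22 Å in the first minimum and 1.33 Å in the second minimum. Does the carbene stay in place on the gold? At the transition state Au3-C4 comes to 2.04 Å; it is 2.03 Å in the first minimum and 2.05 Å in the second minimum. The angle C4-Au3-C5 is 179° in the transition state and 180° in the second minimum.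

Now we turn to the energies. OrbMol v2 imitates ωB97M-V/def2-TZVPD; a small network trained at this level on similar steps corrected the electronic energies. Zero-point energy is left out of the electronic energies. Gas-phase electronic energy is meant, counted from the first minimum, except where stated. The board now carries a climb of 21.9 kcal/mol in electronic energy to the saddle point, and beside it we write an activation barrier of 22.2 kcal/mol in free energy (298 K, one atmosphere, low modes after Grimme). The path was traced from one initial conformer. The step ends 11.1 kcal/mol above its start in electronic energy, and in free energy at 298 K, the end minus the start is 13.8 kcal/mol. Thermal terms stem from the uncorrected potential. We end the walk with 10.8 kcal/mol in electronic energy for the reverse step.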